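How high is the barrier for this turn? I go to the drawing. `[NH:2]([C:8]([C@@H:1]1c2ccccc2CCN1)=[O:5])[c:7]1[cH:3]cccc1[OH:4]` The moving part is C8-N2. The carbonyl carbon C8 carries O5 and C1. N2 carries H2 and the ring carbon C7. That aryl ring bears the hydroxyl O4 on the carbon beside C7. C1 sits in a saturated ring fused to a benzene ring, and it is bonded to the nitrogen of that saturated ring. The step is a turn around the bond from carbon to nitrogen of an N-aryl amide. Start and end are drawn alike, and I see no bond made or broken. The origin of both geometries and energies is a neural network potential, OrbMol v2. I hold those numbers back for a moment and take the forecast first.

The forecaster had the kind of step, the drawing and a short note on the start, and no number. It took C8-N2 for an amide bond with partial double-bond character, shared with the aryl ring through the lone pair on N2. It placed C7 beside O5 at the start, with O4 donating its hydrogen to O5 and H2 touching the amine nitrogen of the bicyclic group. It reasoned that turning broke the overlap of that lone pair with the carbonyl and pulled the ring away from O5, and that the aryl competition lowered the barrier while the lost contact added some back. For the end it pictured H2 beside O5 and the aryl ring pressed against the bicyclic group, twisted out of plane, with partial recovery if the hydroxyl donated to the amine nitrogen. At the saddle it saw C8-N2 losing its double-bond character and stretching toward a single bond.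

Now the calculation. Barriers start from the starting minimum, as gas-phase electronic energy. The path crosses a 15.2 kcal/mol barrier. The path started from one initial conformer. For the barrier the forecast stood at 18.0 kcal/mol, 2.8 kcal/mol too high. The second minimum sits 4.4 kcal/mol above the first, and that leaves a return barrier of 10.8 kcal/mol. On end minus start the forecaster said 5.0 kcal/mol, which is 0.6 kcal/mol too high. OrbMol v2 was fitted to ωB97M-V with def2-TZVPD.

I follow the atoms now. C7 and H2 trade places: C7 is on the side of O5 before the turn, H2 after the turn. The torsion O5-C8-N2-H2 moves from about 175° through 59° at the transition state to about 0°. Before the turn the torsion O5-C8-N2-C7 is about -5°, at the transition state -69°, after the turn about 170°. At the transition state both groups on N2 lean toward O5, one on each face of the carbonyl plane. C8-N2 is 1.36 Å before the turn, 1.44 Å in the transition structure and 1.36 Å after the turn. The guess of 1.43 Å for the axis at the saddle point turned out 0.01 Å too short. The angle sum at N2 reads about 340° in the transition structure, against 360° before the turn and 359° after the turn. The distance H2···O4 passes from 2.1 Å through 2.2 Å in the transition structure to 3.3 Å. In this starting conformer O4 lies beside H2 and away from O5, so the guess that it donates its hydrogen to O5 does not hold. A turn about N2-C7 comes with the motion. Before the turn the departure from flat about N2-C7 is about 5°, at the saddle point about 30°, after the turn about 60°. The group joined through C8-C1 turns as well. C8-C1 runs from 1.53 Å before the turn to 1.53 Å at the saddle and to 1.55 Å after the turn. Only one of the two ways over the top was calculated.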